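The bonds to make and break can be read off this reaction as drawn: `O=[N+]([O-])/[CH:5]=[CH:8]/[CH:3]=[CH2:4].C[C:7](C)=[CH:9]C=O>>C[C:7]1(C)[C@H:5]([N+](=O)[O-])[CH:8]=[CH:3][CH2:4][C@@H:9]1C=O`. C4-C9 forms and C5-C7 forms, and the two new bonds close a ring of six carbons. Inside that ring C3-C8 rises to a double bond, while C4-C3 and C8-C5 each drop to a single bond, and C9-C7 drops to a single bond as well. Those are the changes a chemist pencils in on the nitro member, where `[CH2:4]=[CH:3]/[CH:8]=[CH:5]/[N+](=O)[O-]` meets `C[C:7](C)=[CH:9]C=O`. The fluoro member has the same partner and the same bond changes, starting from `[CH2:4]=[CH:3]/[CH:8]=[CH:5]/F`. The one swap is the group on C5: a nitro group in one reaction, a fluorine in the other. The group stands directly on a reacting atom: C5 is one end of a new bond, with C7 and its two methyl groups at the other. The other new bond joins the methylene end, C4, to C9, which carries the formyl group.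

What does the swap do to the barrier? Does it touch only the bond at C5, or C4-C9 at the other end of the chain as well? Unless the sentence names something else, read every energy as electronic energy at ωB97M-V/def2-TZVP on geometries from B3LYP-D3(BJ)/def2-SVP in the gas phase and every barrier as measured from the separated molecules. On the barrier, going from the nitro member to the fluoro member raises the barrier in electronic energy above the separated molecules at ωB97M-V/def2-TZVP//B3LYP-D3(BJ)/def2-SVP in the gas phase by 1.2 kcal/mol, from 19.5 kcal/mol to 20.7 kcal/mol.

Now the two transition states, beginning with the bond on the carbon that carries the group. How long is C5-C7 in each? C5-C7 at the transition state of the nitro member, 2.35 Å, is longer than that bond at the transition state of the fluoro member, 2.17 Å. The bond orders are of Wiberg's kind, in the IAO basis, at B3LYP-D3(BJ)/def2-SVP. How far has that bond come? The share of its change in bond order that C5-C7 has made at the transition state of the nitro member, 31%, is smaller than that at the transition state of the fluoro member, 40%.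

Then C4-C9, at the other end of the chain, gets the same two questions. C4-C9 at the transition state of the fluoro member, 2.33 Å, is longer than that bond at the transition state of the nitro member, 2.17 Å. In bond order, the share of its change in bond order that C4-C9 has made at the transition state of the nitro member, 39%, is larger than that at the transition state of the fluoro member, 31%. Inside each structure, how do the two new bonds compare in length? C5-C7 at the transition state of the nitro member, 2.35 Å, is longer than C4-C9, 2.17 Å, and C4-C9 at the transition state of the fluoro member, 2.33 Å, is longer than C5-C7, 2.17 Å.

Where on the path do these structures stand? The transition state is early in both members. And where does the step end? The reaction energy in electronic energy between the separate, relaxed molecules of the two sides at ωB97M-V/def2-TZVP//B3LYP-D3(BJ)/def2-SVP in the gas phase for the fluoro member, -43.9 kcal/mol, is lower than that for the nitro member, -42.1 kcal/mol. The method behind the geometries has its own barriers, and there the barrier in electronic energy above the separated molecules at B3LYP-D3(BJ)/def2-SVP in the gas phase for the fluoro member, 14.4 kcal/mol, is higher than that for the nitro member, 12.4 kcal/mol.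

Does the C4-C9 distance go along with the barrier here?
In this pair the lower barrier in electronic energy above the separated molecules at ωB97M-V/def2-TZVP//B3LYP-D3(BJ)/def2-SVP in the gas phase goes with the shorter C4-C9 distance at the transition state.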